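What sits on the reacting atoms? The step as drawn is `C=C[N:4]=[N+:6]=[N-:8].N#CC[CH:7]=[CH2:9]>>C=C[N:4]1[N:6]=[N:8][C@H:7](CC#N)[CH2:9]1`. A vinyl group stands on N4, at one end of the azide, while N8 at the other end bears no substituent. On the alkene, C9 is a bare methylene end and C7 carries the cyanomethyl group. N4-C9 forms and N8-C7 forms, and the product is a ring of five atoms, three nitrogens and two carbons.

The step drawn here, read from left to right, is a 1,3-dipolar cycloaddition of an azide to an alkene.

What would one expect from these structures? The forecaster reasoned that the vinyl group's conjugation with the azide would be partly sacrificed on the climb and would raise the barrier a little. The forecaster judged the alkene to be an ordinary terminal olefin that would react slowly with azides. The forecaster expected the conversion of the alkene's double bond and part of the azide's bonding into two single bonds to release energy. It thought the weak nitrogen framework of the ring would limit that gain.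

How high is the barrier, then? The setting, unless another is named: electronic energy, ωB97M-V/def2-TZVP//B3LYP-D3(BJ)/def2-SVP, the gas phase, with a barrier measured from the separated molecules. The calculation finds a 19.4 kcal/mol barrier at ωB97M-V/def2-TZVP//B3LYP-D3(BJ)/def2-SVP in the gas phase, in electronic energy, above the separated molecules. The blind forecast of 23.0 kcal/mol for the barrier in electronic energy above the separated molecules at ωB97M-V/def2-TZVP//B3LYP-D3(BJ)/def2-SVP in the gas phase was 3.6 kcal/mol too high.

What happens as the kind of energy changes? Zero-point energy comes first: at B3LYP-D3(BJ)/def2-SVP in the gas phase, electronic energy with zero-point energy in place of electronic energy raises the barrier, counted from the separated molecules, by 1.2 kcal/mol. The climb then stands at a 20.6 kcal/mol barrier at ωB97M-V/def2-TZVP//B3LYP-D3(BJ)/def2-SVP in the gas phase, in electronic energy with zero-point energy, above the separated molecules.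

The enthalpy of activation is the enthalpy of the transition state minus that of the reactants, a quantity that includes thermal motion and pressure-volume work beside the electronic energy. At B3LYP-D3(BJ)/def2-SVP in the gas phase, enthalpy in place of electronic energy moves the barrier, counted from the separated molecules, by 0.6 kcal/mol: the two values count as about the same. The climb in this kind of energy comes out as a 20.0 kcal/mol barrier at ωB97M-V/def2-TZVP//B3LYP-D3(BJ)/def2-SVP in the gas phase, in enthalpy, above the separated molecules.

Free energy is the next kind, and the harmonic treatment gives a 32.4 kcal/mol barrier at ωB97M-V/def2-TZVP//B3LYP-D3(BJ)/def2-SVP in the gas phase, in free energy (harmonic, 1 atm), above the separated molecules. The treatment of the low modes after Grimme gives a 33.5 kcal/mol barrier at ωB97M-V/def2-TZVP//B3LYP-D3(BJ)/def2-SVP in the gas phase, in free energy (low modes after Grimme, 1 atm), above the separated molecules. With the other standard state, the harmonic treatment has a 30.5 kcal/mol barrier at ωB97M-V/def2-TZVP//B3LYP-D3(BJ)/def2-SVP in the gas phase, in free energy (harmonic, 1 M), above the separated molecules. The low-mode treatment, on that same standard state, has a 31.6 kcal/mol barrier at ωB97M-V/def2-TZVP//B3LYP-D3(BJ)/def2-SVP in the gas phase, in free energy (low modes after Grimme, 1 M), above the separated molecules.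

From where is the climb counted? Everything so far starts at the separated molecules. The two partners can also start from their complex, and from there the saddle point stands at a 23.9 kcal/mol barrier at ωB97M-V/def2-TZVP//B3LYP-D3(BJ)/def2-SVP in the gas phase, in electronic energy, above the complex of the two partners. The free energy from the same complex appears as a 25.8 kcal/mol barrier at ωB97M-V/def2-TZVP//B3LYP-D3(BJ)/def2-SVP in the gas phase, in free energy (harmonic, 1 M), above the complex of the two partners. The level used for the geometries has its own gap between the two zeros. Counted from the complex of the two partners the barrier in electronic energy at B3LYP-D3(BJ)/def2-SVP in the gas phase is 6.6 kcal/mol higher than counted from the separated molecules. Keep basis-set superposition in mind: with a double-zeta basis, partners that sit close use each other's basis functions, so the complex and the saddle point both come out a few kcal/mol too low relative to the separated molecules.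

Where does the step lead? The path closes with a -25.2 kcal/mol reaction energy at ωB97M-V/def2-TZVP//B3LYP-D3(BJ)/def2-SVP in the gas phase, in electronic energy, between the minima at the two ends of the path. The calculation also holds a -21.2 kcal/mol reaction energy at B3LYP-D3(BJ)/def2-SVP in the gas phase, in electronic energy, between the minima at the two ends of the path. The two sides as separate molecules show a -33.6 kcal/mol reaction energy at ωB97M-V/def2-TZVP//B3LYP-D3(BJ)/def2-SVP in the gas phase, in electronic energy, between the separate, relaxed molecules of the two sides. The blind forecast of -22.0 kcal/mol for the reaction energy in electronic energy between the separate, relaxed molecules of the two sides at ωB97M-V/def2-TZVP//B3LYP-D3(BJ)/def2-SVP in the gas phase was 11.6 kcal/mol too high.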